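`CC(=O)O[C:1]1=[CH:4][CH2:5][N:2]=[N:6][C@@H:7]1C>>CC(=O)O/[C:1]([CH:4]=[CH2:5])=[CH:7]\C.[N:2]#[N:6]`

`CC(C)[C:1]1=[CH:4][CH2:5][N:2]=[N:6][C@@H:7]1C>>CC(C)/[C:1]([CH:4]=[CH2:5])=[CH:7]\C.[N:2]#[N:6]`

As drawn, from left to right, either reaction is a retro-Diels-Alder loss of dinitrogen from a 3,6-dihydropyridazine to a diene.

Both the acetoxy member and the isopropyl member start from one six-membered ring holding two adjacent nitrogen atoms and four carbon atoms. Around this ring run C1, C4, C5, N2, N6 and C7. C1 and C4 are joined by a double bond, as are N2 and N6; C5 is a methylene carbon bound to N2, and C7 carries one hydrogen and a methyl group and is bound to N6. In both reactions C5-N2 breaks and C7-N6 breaks, so two bonds break and the ring opens. No bond forms between atoms that were apart in the ring. Within the remaining skeleton, C4-C1 drops to a single bond, while C5-C4 and C1-C7 each rise to a double bond, and N6-N2 rises to a triple bond. The one group that differs stands on C1: an acetoxy group, attached through its ester oxygen, in the acetoxy member, and an isopropyl group, attached through its central carbon, in the isopropyl member. C1 keeps its three neighbours throughout and sits directly next to C7, an atom that loses a bond to nitrogen. The products are dinitrogen and an open-chain diene with the carbon chain C5, C4, C1, C7, which bears the methyl group on C7 and the varied group on C1.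

Both members' barriers are counted from the reactant at its lowest located minimum; at 1.0 kcal/mol or less a gap counts as too close to call; the barriers are given at B3LYP-D3(BJ)/def2-SVP, in the gas phase, all of them; both kinds of energy rest on the geometries computed at B3LYP-D3(BJ)/def2-SVP, and the harmonic frequencies are computed there too; for the free energies every molecule counts as an ideal gas at 1 atm and 298.15 K. In electronic energy the calculation gives 8.4 kcal/mol for the acetoxy member and 9.5 kcal/mol for the isopropyl member; the gap is 1.1 kcal/mol, and the lower barrier is the acetoxy member's. For the acetoxy member the barrier in free energy is 6.8 kcal/mol, for the isopropyl member it is 7.5 kcal/mol, a gap of 0.7 kcal/mol: too close to call. The acetoxy member's barrier moves by -1.6 kcal/mol from electronic energy to free energy, the isopropyl member's by -2.0 kcal/mol; taken as the isopropyl member's barrier less the acetoxy member's, the gap is +1.1 kcal/mol in electronic energy and +0.7 kcal/mol in free energy, a move of 0.4 kcal/mol. With 315 pairs of 253 reactions of this class counted, 1.8 kcal/mol is the median size of a barrier's move and 0.4 kcal/mol that of a gap's; eight of ten gaps move by 0.7 kcal/mol or less; 144 of the pairs have a gap that is called in electronic energy: in free energy the order is kept in 120 of these, turned round in none and too close to call in 24; the count takes in this pair too. As for a further pair of this class, the gap in electronic energy carries over to free energy as it is, within 0.7 kcal/mol in eight cases of ten; a barrier by itself moves by 1.8 kcal/mol in the median, at least twice as far as a gap (0.4 kcal/mol); these numbers are on the change of the kind of energy alone, not on how true the harmonic treatment is. For this pair the gap's move is 0.4 kcal/mol: within the 0.7 kcal/mol that covers eight cases of ten; the pair's order, called in electronic energy, comes too close to call in free energy.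

How often such an estimate holds was counted on some computed cases of the class; for further cases it may hold less often.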